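What has to happen to the bonds in `CCC[NH2+:9][BH3-:5].C[C:7](CF)=[O:3]>>CCC[NH:9][BH2:5].C[C@H:7](CF)[OH:3]`?

Let us start with the bonds that have to be made and broken. Two bonds form, H9-O3 and H5-C7, and two break, H9-N9 and B5-H5. Read the left side atom by atom. In `CCC[NH2+:9][BH3-:5]`, N9 carries a propyl chain and two hydrogens, one of them H9, and B5 carries three hydrogens, one of them H5. N9 bears a formal positive charge and B5 a formal negative one. In `C[C:7](CF)=[O:3]`, C7 is the carbonyl carbon, with a methyl group and a fluoromethyl group beside it, and O3 is its oxygen. On the right side, the former H5 stands on C7 and the former H9 stands on O3, so C7-O3 drops to a single bond. N9 and B5 are neutral in `CCC[NH:9][BH2:5]`, and each has lost one hydrogen.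

The step drawn here, read from left to right, is a transfer of two hydrogens from an amine borane to a carbonyl group.

Two things stay open: where the transition state lies on the way, and how the bonds change relative to one another. Before any number, one convention: the level is B3LYP-D3(BJ)/def2-SVP in the gas phase, the energies are given in electronic energy and a barrier is counted from the complex of the two partners, unless something else is named. For the bonds, the charges are IAO charges and the bond orders are of Wiberg's kind, in the IAO basis.

Now walk the path from the reactant end. Watch the bonds B5-H5 and H5-C7, and with them H9-N9 and H9-O3. Once 25% of the stretch of the path in which the bonds change lies behind, the electronic energy at B3LYP-D3(BJ)/def2-SVP in the gas phase has come to 12.5 kcal/mol above the complex of the two partners; H9-O3 measures 1.47 Å (bond order 0.20), H5-C7 measures 1.51 Å (0.29), H9-N9 measures 1.08 Å (0.69), B5-H5 measures 1.30 Å (0.64).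

Where does the transition state lie? 30% of the stretch of the path in which the bonds change lies before the transition state. How high is that point? The calculation gives a 13.4 kcal/mol barrier at B3LYP-D3(BJ)/def2-SVP in the gas phase, in electronic energy, above the complex of the two partners. Beside it stands a 16.6 kcal/mol barrier at ωB97M-V/def2-TZVP//B3LYP-D3(BJ)/def2-SVP in the gas phase, in electronic energy, above the complex of the two partners.

How far have the bond changes come at that point? Judged by how far the bond changes have come at the transition state, 38% on average (under 40% early, over 60% late), the transition state is early; the per cent of the stretch says where it lies on the way, which is another measure. And how do the two bonds that share H5 stand against each other there? At the transition state, B5-H5 and H5-C7 are about equally far along. And the two that share H9? At the transition state, H9-O3 and H9-N9 are about equally far along. And between H5-C7 and H9-O3? At the transition state, H5-C7 is further along than H9-O3. The path runs in one stage.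

Look again at H5 and H9 and at the four atoms around them. Once 74% of the stretch of the path in which the bonds change lies behind, the electronic energy at B3LYP-D3(BJ)/def2-SVP in the gas phase has come to 4.5 kcal/mol below the complex of the two partners; H9-O3 measures 0.98 Å (bond order 0.79), H5-C7 measures 1.11 Å (0.85), H9-N9 measures 1.89 Å (0.08), B5-H5 measures 1.83 Å (0.09). The path goes on beyond the point at 74% of that stretch: the energy there is still 7.4 kcal/mol above the minimum at the product end of the path. The step has a reaction energy of -11.9 kcal/mol at B3LYP-D3(BJ)/def2-SVP in the gas phase, in electronic energy, between the minima at the two ends of the path.

Do H9-O3 and H9-N9 change together or one after the other? Along the path H9-O3 and H9-N9 change together. Where along the stretch does each of these two stand at its midpoint? H9-O3 is half changed at 35% of the stretch of the path in which the bonds change, and H9-N9 is half changed at 36% of that stretch.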